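I start with what is drawn. One reactant of the ethyl member is `[CH2:1]=[N+:6]([O-:4])CC`. The matching reactant of the (methoxycarbonyl)methyl member is `[CH2:1]=[N+:6]([O-:4])CC(=O)OC`. The other reactant is `[CH2:5]=[CH:3]CC#N` in both members. In the first molecule, N6 carries a positive formal charge and O4 a negative one. C1 is a methylene end, double-bonded to N6. In the second molecule, C3 and C5 are the two carbons of the double bond. C5 is the terminal one, and C3 carries the chain with the cyano group.

Now the bonds. Two bonds form: C1-C3 and O4-C5. C1-N6 drops to a single bond, and C3-C5 drops to a single bond. The product ring runs N6, C1, C3, C5, O4: five atoms.

One thing varies, the group on N6. In one member it is ethyl. In the other it is (methoxycarbonyl)methyl, with a methylene on N6 and the ester group on that methylene. N6 gains no new bond and loses none as drawn. It is still a reacting atom, bonded directly to C1 and to O4, the two atoms of that molecule that take new bonds.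

What does this swap do to the barrier? Does it touch one new bond and leave the other? Does it shift the end of the step? I take these in turn.

The barrier comes first, and I fix my convention: barriers are counted from the separated molecules; unless something else is named they are given in electronic energy, in the gas phase, at ωB97M-V/def2-TZVP//B3LYP-D3(BJ)/def2-SVP. The calculation finds that going from the ethyl member to the (methoxycarbonyl)methyl member lowers the barrier in electronic energy above the separated molecules at ωB97M-V/def2-TZVP//B3LYP-D3(BJ)/def2-SVP in the gas phase by 1.5 kcal/mol, from 12.0 kcal/mol to 10.5 kcal/mol.

Now the transition state. Both members have an endo one, with the reacting atoms in a ring of five. Where does it stand on the path? In the calculation, the transition state is central in both members.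

A word on terms: by bond order is meant the Wiberg bond order in the IAO basis, at B3LYP-D3(BJ)/def2-SVP. C1 is bonded to N6, and I ask how long C1-C3 is. O4 is bonded to N6 too, and I put the question to O4-C5 next. Then I ask how far the two forming bonds have come, and how evenly. Setting the two members side by side, the calculation has it that the two members are about the same in the C1-C3 distance, the O4-C5 distance, the mean share of their change in bond order that the two forming bonds have made and the synchronicity, all at the transition state.

I move on to the end of the step. Each product keeps its group on N6, inside the ring. Where does each member end? The computed values say that the reaction energy in electronic energy between the separate, relaxed molecules of the two sides at ωB97M-V/def2-TZVP//B3LYP-D3(BJ)/def2-SVP in the gas phase for the (methoxycarbonyl)methyl member, -37.0 kcal/mol, is lower than that for the ethyl member, -33.7 kcal/mol.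

One last look, at the level of the geometries. How high is the barrier for each member there? Here the computed result is that the barrier in electronic energy above the separated molecules at B3LYP-D3(BJ)/def2-SVP in the gas phase for the ethyl member, 6.7 kcal/mol, is higher than that for the (methoxycarbonyl)methyl member, 3.5 kcal/mol.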